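`N#CC[N:3]1[C:10](=[O:7])[C:5](=[O:9])[CH:4]=[C:2]1c1ccccc1`

How do I read this step from its structures, and what do its two sides come to?

Start with the groups at the reacting atoms: a cyanomethyl group sits on N3, a phenyl group on C2 next to it, and one hydrogen on C4, as the reaction shows: `N#CC[N:3]1[C:10](=[O:7])[C:5](=[O:9])[CH:4]=[C:2]1c1ccccc1>>N#CC/[N:3]=[C:2](\c1ccccc1)[CH:4]=[C:5]=[O:9].[C-:10]#[O+:7]`. As drawn, from left to right, this step is a loss of carbon monoxide from a pyrrole-2,3-dione to an imidoylketene.

The left side is one molecule, `N#CC[N:3]1[C:10](=[O:7])[C:5](=[O:9])[CH:4]=[C:2]1c1ccccc1`, a five-membered ring with two neighbouring carbonyl groups. In it, C10 carries O7, C5 carries O9, and a double bond joins C4 and C2. The right side holds two molecules: the open chain `N#CC/[N:3]=[C:2](/[CH:4]=[C:5]=[O:9])c1ccccc1`, which ends in O9, and carbon monoxide, `[C-:10]#[O+:7]`, made up of C10 and O7.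

Two bonds break, N3-C10 and C10-C5. Both are bonds of C10, and O7 is the one partner that C10 keeps. Between atoms that stood apart on the left, no new bond appears; what is new on the right lies in the bonds that remain. N3-C2, a single bond in the ring, rises to a double bond. C5-C4 also rises to a double bond, and C4-C2 drops to a single bond. The ketene unit of the chain runs through C4, C5 and O9. C10-O7, a double bond in the ring, is drawn as a triple bond in carbon monoxide, with a formal negative charge on C10 and a formal positive charge on O7.

For both reaction energies the reactant side's energy is taken off the product side's: a difference between the separate, relaxed molecules of the two sides; a single level serves throughout, B3LYP-D3(BJ)/def2-SVP in the gas phase, for geometries and harmonic frequencies too; in this class one molecule becomes two; free energies are for ideal gases at 298.15 K, each species at 1 atm.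

This step has an electronic reaction energy of 38.7 kcal/mol; in free energy it stands at 22.3 kcal/mol: a correction of -16.4 kcal/mol.

By itself the entropy term is -13.1 kcal/mol: each of the two products has translation and rotation of its own, where the one reactant had a single share; beside the entropy term stands -3.3 kcal/mol of zero-point energy and thermal enthalpy.

Whatever the class, over 8,144 computed steps in which one molecule becomes two, the largest with 24 non-hydrogen atoms, the middle one of the corrections is -15.1 kcal/mol; four in five stay between -17.1 kcal/mol and -13.3 kcal/mol; for a step whose class is not counted, that gives: electronic reaction energy less 15.1 kcal/mol, margin 2.0 kcal/mol. The margin is too narrow for some kinds of splitting, though, which take off about 18 kcal/mol.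

The 226 steps counted for this class have their median correction at -16.5 kcal/mol, and four in five of the corrections lie between -17.0 kcal/mol and -15.8 kcal/mol; the step told here stands inside that range.

The class's rule gives a further step's reaction energy in free energy as its electronic reaction energy less 16.5 kcal/mol, give or take 0.7 kcal/mol, as far as that range reaches from the median; such a margin covers the correction alone and says nothing of how accurate either reaction energy is.

For this step the count of molecules alone leads to 23.6 kcal/mol, the calculation to 22.3 kcal/mol: a gap of 1.3 kcal/mol, inside the count's margin of 2.0 kcal/mol.

With the class's median instead, 38.7 kcal/mol less 16.5 kcal/mol makes 22.2 kcal/mol, 0.1 kcal/mol away from the computed 22.3 kcal/mol, inside the class's margin of 0.7 kcal/mol; the nearer estimate is the class's. With the geometries unchanged, a better level, ωB97M-V/def2-TZVP, gives this step an electronic reaction energy of +27.2 kcal/mol.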